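`FC(F)(F)[C:6]1=[CH:3][C@@H:9](F)[O:2]1>>FC(F)(F)[C:6](/[CH:3]=[CH:9]/F)=[O:2]`

`FC(F)(F)[C:6]1=[CH:3][C@@H:9](c2ccccc2)[O:2]1>>FC(F)(F)[C:6](/[CH:3]=[CH:9]/c1ccccc1)=[O:2]`

As drawn, from left to right, either reaction is a four-electron ring opening of a 2H-oxete.

Same in both: a four-membered ring of O2, C6, C3 and C9, with O2 bonded to C6 and to C9, a drawn double bond between C6 and C3, and a single bond between C3 and C9. C6 carries a trifluoromethyl group, C3 carries one hydrogen, and C9 is the one saturated ring carbon, with one hydrogen and the group that varies.

The bond changes are shared by the fluoro member and the phenyl member. O2-C9 breaks, and no new bond forms between atoms that were unbonded. O2-C6 rises to a double bond, C3-C9 rises to a double bond, and C6-C3 drops to a single bond.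

The one change in the drawing: the fluoro member has a fluorine atom on C9, and the phenyl member has a phenyl ring there, attached through one ring carbon. The varied group therefore sits directly on a reacting atom, the carbon at which the ring bond breaks.

Each product is an open-chain ketone. Its carbonyl carbon C6 bears the trifluoromethyl group and the alkene carbon C3, and C6 and the varied group are drawn trans across C3-C9.

Electronic energy and the level B3LYP-D3(BJ)/def2-SVP apply to every barrier here; the energies in both media rest on the geometries optimised in the gas phase; no lower barrier is named where the two lie within 1.0 kcal/mol; the two barriers have the same kind of zero: the reactant at its lowest located minimum.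

The fluoro member comes to a barrier of 17.7 kcal/mol in the gas phase, the phenyl member to one of 14.9 kcal/mol; the phenyl member's is the lower by 2.8 kcal/mol.

The barriers in a conductor-like polarizable continuum model of toluene are 17.3 kcal/mol for the fluoro member and 13.6 kcal/mol for the phenyl member: the two lie 3.7 kcal/mol apart, and the phenyl member has the lower barrier.

Going from the gas phase to the conductor-like model of toluene, the barrier of the fluoro member moves by -0.4 kcal/mol, that of the phenyl member by -1.3 kcal/mol; the gap, the phenyl member's barrier less the fluoro member's, goes from -2.8 kcal/mol to -3.7 kcal/mol: a move of 0.9 kcal/mol.

With 368 pairs of 264 reactions of this class counted, the same change of medium moves a barrier by 1.0 kcal/mol in the median and a pair's gap by 0.2 kcal/mol, sizes without sign; eight of ten gaps move by 0.5 kcal/mol or less; counted over the 296 pairs whose gap is called in the gas phase: the same order in the conductor-like model of toluene in 289, the other order in none, too close to call in 7; the count takes in this pair too.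

Should a further pair of this class come up, the gap in the gas phase stands for the gap in the conductor-like model of toluene, give or take 0.5 kcal/mol in eight cases of ten; a single barrier is another matter: its median move, 1.0 kcal/mol, is at least twice the gap's, 0.2 kcal/mol; the 0.5 kcal/mol comes from the spread of the gaps' moves and says nothing of the error of the continuum model.

The gap of this pair moves by 0.9 kcal/mol, which lies beyond the 0.5 kcal/mol that covers eight cases of ten; the phenyl member has the lower barrier in the gas phase and in the conductor-like model of toluene alike: the order holds.

How often such an estimate holds was counted on some computed cases of the class; for further cases it may hold less often.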